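Two bonds have to be made in `CC[C:7](C(=O)OC)=[N+:6]=[N-:2].CS[C:9]#[CH:3]>>CC[C@:7]1(C(=O)OC)[N:6]=[N:2][C:9](SC)=[CH:3]1`: C7-C3 and N2-C9. Let us look at the atoms involved. C7 carries the ethyl group and the ester group, C9 carries the methylthio group, and C3 bears a hydrogen. Once both bonds stand, C7, N6, N2, C9 and C3 make a ring of five atoms. In that ring C7-N6 drops to a single bond. C3-C9 starts as a triple bond and ends as a double bond. The step drawn here, read from left to right, is a 1,3-dipolar cycloaddition of a diazo compound to an alkyne.

We take our structures from one optimisation. The saddle point and the minima on both sides are optimised at B3LYP-D3(BJ)/def2-SVP, and every other level we write up is a single point on those geometries. At the saddle point the reacting atoms form a ring of five atoms, and the carbonyl group on C7 is s-trans: its oxygen lies on the side of its bond to C7 away from the double bond C7-N6. Three questions go on the board. How high is the barrier at the level that found this saddle point? What does each of the other levels give for it? And how far does each of them stand from the geometry's own level?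

Here the level is B3LYP-D3(BJ)/def2-SVP in the gas phase, energies are told in electronic energy and a barrier is measured from the separated molecules, save where something else is named. We start with the geometry's own level, where the saddle point carries a 10.7 kcal/mol barrier at B3LYP-D3(BJ)/def2-SVP in the gas phase, in electronic energy, above the separated molecules. Now we strip off the dispersion term and keep the basis set. This single point gives an 18.5 kcal/mol barrier at B3LYP/def2-SVP//B3LYP-D3(BJ)/def2-SVP in the gas phase, in electronic energy, above the separated molecules. Next on the board is a second functional with its dispersion term, on that basis set, and the calculation assigns it a 9.6 kcal/mol barrier at PBE0-D3(BJ)/def2-SVP//B3LYP-D3(BJ)/def2-SVP in the gas phase, in electronic energy, above the separated molecules. We keep that functional and change the basis set, which brings an 11.9 kcal/mol barrier at PBE0-D3(BJ)/def2-TZVP//B3LYP-D3(BJ)/def2-SVP in the gas phase, in electronic energy, above the separated molecules. On this basis set a third functional gives a 14.1 kcal/mol barrier at ωB97M-V/def2-TZVP//B3LYP-D3(BJ)/def2-SVP in the gas phase, in electronic energy, above the separated molecules. For the last level, which has its own functional and its own basis set, we write down a 15.2 kcal/mol barrier at ωB97X-D/6-311+G(d,p)//B3LYP-D3(BJ)/def2-SVP in the gas phase, in electronic energy, above the separated molecules.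

Now the reaction energies, in the same order of levels. The geometry's own level gives a -46.6 kcal/mol reaction energy at B3LYP-D3(BJ)/def2-SVP in the gas phase, in electronic energy, between the separate, relaxed molecules of the two sides. With the dispersion term stripped off we write a -38.8 kcal/mol reaction energy at B3LYP/def2-SVP//B3LYP-D3(BJ)/def2-SVP in the gas phase, in electronic energy, between the separate, relaxed molecules of the two sides. The second functional carries a -55.0 kcal/mol reaction energy at PBE0-D3(BJ)/def2-SVP//B3LYP-D3(BJ)/def2-SVP in the gas phase, in electronic energy, between the separate, relaxed molecules of the two sides and a -50.0 kcal/mol reaction energy at PBE0-D3(BJ)/def2-TZVP//B3LYP-D3(BJ)/def2-SVP in the gas phase, in electronic energy, between the separate, relaxed molecules of the two sides. The last two levels give a -48.8 kcal/mol reaction energy at ωB97M-V/def2-TZVP//B3LYP-D3(BJ)/def2-SVP in the gas phase, in electronic energy, between the separate, relaxed molecules of the two sides and a -48.9 kcal/mol reaction energy at ωB97X-D/6-311+G(d,p)//B3LYP-D3(BJ)/def2-SVP in the gas phase, in electronic energy, between the separate, relaxed molecules of the two sides.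

Then the shifts of the barrier, each counted against the geometry's own level. The dispersion term comes up for its own line. At B3LYP-D3(BJ)/def2-SVP, in electronic energy, the D3(BJ) dispersion term lowers the barrier, counted from the separated molecules, by 7.8 kcal/mol. Turning to the second functional, in electronic energy in the gas phase, the change from B3LYP-D3(BJ)/def2-SVP to PBE0-D3(BJ)/def2-SVP//B3LYP-D3(BJ)/def2-SVP lowers the barrier, counted from the separated molecules, by 1.1 kcal/mol. With its other basis set, in electronic energy in the gas phase, the change from B3LYP-D3(BJ)/def2-SVP to PBE0-D3(BJ)/def2-TZVP//B3LYP-D3(BJ)/def2-SVP raises the barrier, counted from the separated molecules, by 1.2 kcal/mol. For the third functional, in electronic energy in the gas phase, the change from B3LYP-D3(BJ)/def2-SVP to ωB97M-V/def2-TZVP//B3LYP-D3(BJ)/def2-SVP raises the barrier, counted from the separated molecules, by 3.4 kcal/mol. And for the last level on the board, in electronic energy in the gas phase, the change from B3LYP-D3(BJ)/def2-SVP to ωB97X-D/6-311+G(d,p)//B3LYP-D3(BJ)/def2-SVP raises the barrier, counted from the separated molecules, by 4.5 kcal/mol.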